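Look at the step as drawn, `C1COC(/[CH:6]=[CH:4]/[CH2:2][N:7]=[N+:9]=[N-:3])O1>>C1COC([C@@H:6]([N:3]=[N+:9]=[N-:7])[CH:4]=[CH2:2])O1`, and name the bonds for yourself: N3-C6 forms and N7-C2 breaks. The step drawn here, read from left to right, is a [3,3]-sigmatropic shift of an allylic azide (Winstein rearrangement).

What else differs between the two drawings? The carbon-carbon double bond stands between C4 and C6 on the left and between C2 and C4 on the right, so C2-C4 rises to a double bond and C4-C6 drops to a single bond. Now look along the azide chain. On the left N7 carries the carbon and N3 is the free end; on the right N3 carries the carbon and N7 is the free end, with N9 in the middle on both sides.

What sits around the reacting atoms? The molecule has a five-membered ring with two oxygen atoms. The ring carbon between those oxygens is bonded to C6, while C2 carries two hydrogens.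

You need a definition for the numbers to come: the bond orders are of Wiberg's kind, in the IAO basis and the charges are IAO charges, at B3LYP-D3(BJ)/def2-SVP.

So, how long are the two bonds at the saddle point? The optimised structure has lengths of 2.11 Å for N3-C6 and 2.11 Å for N7-C2 at the transition state. For scale, the calculation has N7-C2 measuring 1.48 Å at the reactant end of the path and N3-C6 measuring 1.48 Å at the product end of the path.

How far has each bond come? N3-C6 stands at 38% of its change in bond order at the transition state, and N7-C2 stands at 63% of its change in bond order. The two forming and breaking bonds have made 50% of their change in bond order on average, and you can add a synchronicity of 0.75 at the transition state.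

And the three carbons C2, C4 and C6? Their saddle point has a C2-C4 bond order of 1.49 at the transition state and a C4-C6 bond order of 1.44. The azide chain, in turn, has an N3-N9 bond order of 1.89 and an N9-N7 bond order of 1.91.

What does the free end N3 carry? You find a charge of -0.20 e on N3 at the reactant end of the path, then a charge of -0.32 e on N3 at the transition state.

Where does this structure lie between the two ends? The saddle point is central. Is there any stop on the way? Along the path the bonds change in one stage.

How high is the climb? For the energies, what follows is electronic energy at ωB97X-D/def2-SVP on geometries from B3LYP-D3(BJ)/def2-SVP in the gas phase wherever nothing else is named, with each barrier counted from the reactant at its lowest located minimum. This step faces a barrier in electronic energy above the reactant at its lowest located minimum at ωB97X-D/def2-SVP//B3LYP-D3(BJ)/def2-SVP in the gas phase that comes to 30.7 kcal/mol.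

Does a polar continuum change that picture? Going from the gas phase to the SMD (solvation model based on density) continuum model of acetonitrile at B3LYP-D3(BJ)/def2-SVP, in electronic energy, moves the barrier, counted from the reactant at its lowest located minimum, by 1.0 kcal/mol, which counts as about the same.

Where does the step end, then? It closes with a reaction energy of 0.3 kcal/mol in electronic energy between the separate, relaxed molecules of the two sides at ωB97X-D/def2-SVP//B3LYP-D3(BJ)/def2-SVP in the gas phase.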